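`Clc1ccccc1[N:3]=[N+:4]=[N-:5].C=CC(=O)[CH:8]=[CH2:7]`

Let us start with the ring of five atoms in which the bonds change: N3, N4 and N5 of the azide, and C7 and C8 of the ketone. Here is the reaction as drawn: `Clc1ccccc1[N:3]=[N+:4]=[N-:5].C=CC(=O)[CH:8]=[CH2:7]>>C=CC(=O)[C@@H:8]1[N:5]=[N:4][N:3](c2ccccc2Cl)[CH2:7]1`. The step drawn here, read from left to right, is a 1,3-dipolar cycloaddition of an azide to an alkene.

Read the left side with me. N3 carries the chlorinated benzene ring, and the chlorine stands on the ring carbon next to the one bearing N3. N4 sits in the middle of the azide chain with a formal positive charge, and N5, at its terminal position, has a formal negative charge. In the ketone, each side of the carbonyl group carries a carbon-carbon double bond, and one of these two reacts. C8 is the carbon joined to the carbonyl group, and C7 is its methylene end.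

Now read the right side. Two bonds form, N3-C7 and N5-C8, and they close a ring of N3, N4, N5, C8 and C7. N3-N4 drops to a single bond, and so does C7-C8. In the new ring, N4 and N5 are drawn with a double bond between them, N3 keeps the chlorinated benzene ring, and C8 keeps the carbonyl group. The other carbon-carbon double bond of the ketone stands in the product as drawn on the left. The transition state is s-cis: the carbonyl group on C8 has its oxygen on the same side of its bond to C8 as the double bond C7-C8.

Before we walk along the path, a word on the terms: the level is B3LYP-D3(BJ)/def2-SVP in the gas phase, the energies are given in electronic energy and a barrier is counted from the complex of the two partners, unless something else is named. Also, by bond order is meant the Wiberg bond order in the IAO basis.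

Keep your eye on N3-C7 and N5-C8. 1% of the way along the stretch of the path in which the bonds change, the electronic energy at B3LYP-D3(BJ)/def2-SVP in the gas phase lies 7.0 kcal/mol above the complex of the two partners; N3-C7 measures 2.50 Å (bond order 0.07), N5-C8 measures 2.71 Å (0.04).

Where does the transition state lie? The transition state comes at 45% of the stretch of the path in which the bonds change.

How high is it? The climb comes out as a 16.3 kcal/mol barrier in electronic energy above the complex of the two partners at B3LYP-D3(BJ)/def2-SVP in the gas phase. Beside it stands an 18.8 kcal/mol barrier in electronic energy above the complex of the two partners at ωB97M-V/def2-TZVP//B3LYP-D3(BJ)/def2-SVP in the gas phase.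

Is this transition state early or late? At the transition state the two forming bonds stand, on average, at 37% of their change in bond order; under 40% counts as early and over 60% as late, so it is early; the per cent of the stretch measures something else, the place on the way. The path has a single stage.

Now return to N3-C7 and N5-C8. 99% of the way along the stretch of the path in which the bonds change, the electronic energy at B3LYP-D3(BJ)/def2-SVP in the gas phase lies 11.8 kcal/mol below the complex of the two partners; N3-C7 measures 1.51 Å (bond order 0.93), N5-C8 measures 1.61 Å (0.90). From the point at 99% of that stretch the energy has 5.3 kcal/mol yet to fall to the minimum at the product end of the path. The calculation gives a -17.1 kcal/mol reaction energy in electronic energy between the minima at the two ends of the path at B3LYP-D3(BJ)/def2-SVP in the gas phase.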